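`C=CC[N+:9](=[CH2:2])[O-:1].C[C:4]([N+](=O)[O-])=[CH2:3]>>C=CC[N:9]1[CH2:2][CH2:3][C@:4](C)([N+](=O)[O-])[O:1]1`

`CC[N+:9](=[CH2:2])[O-:1].C[C:4]([N+](=O)[O-])=[CH2:3]>>CC[N:9]1[CH2:2][CH2:3][C@:4](C)([N+](=O)[O-])[O:1]1`

The two reactions shown share their class: either one, taken from left to right as drawn, is a 1,3-dipolar cycloaddition of a nitrone to an alkene.

The allyl member and the ethyl member take the same alkene on the left-hand side: the methylene carbon C3 is doubly bonded to C4, and C4 carries a methyl group and a nitro group. Its partner in each case is a nitrone in which N9, with a formal positive charge, is doubly bonded to the methylene carbon C2 and singly bonded to O1, which bears a formal negative charge. On the right-hand side of each reaction stands one molecule, with a five-membered ring of N9, C2, C3, C4 and O1. That side has two bonds that the left-hand side lacks: C2-C3 and O1-C4 are new. C2-N9 and C3-C4 each drop to a single bond. N9 and O1 carry no formal charge on the right-hand side. The one group that is changed stands on N9, an atom whose bonds change, and it stands there on both sides of each reaction: the allyl member has an allyl group on N9, a three-carbon chain ending in a carbon-carbon double bond, and the ethyl member has an ethyl group, a saturated two-carbon chain.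

The four numbers rest on the structures optimised in the gas phase; right-hand side less left-hand side, taken between the separate, relaxed molecules of the two sides: that is either member's reaction energy; a difference of 1.0 kcal/mol or less is too close to call; above that, the lower reaction energy is the more negative or less positive one; only the medium changes; the reaction energies stay electronic and at B3LYP-D3(BJ)/def2-SVP.

For the reaction energy in the gas phase the calculation returns -37.4 kcal/mol for the allyl member and -36.0 kcal/mol for the ethyl member; the two differ by 1.4 kcal/mol, with the allyl member the lower.

In a conductor-like polarizable continuum model of acetonitrile the reaction energy of the allyl member is -32.9 kcal/mol and that of the ethyl member -31.8 kcal/mol; the difference comes to 1.1 kcal/mol, and the lower value belongs to the allyl member.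

Subtracting the allyl member's reaction energy from the ethyl member's gives the energy of a formal exchange: the ethyl member's reaction forwards, the allyl member's backwards.

The shifts from the gas phase to the conductor-like model of acetonitrile are +4.5 kcal/mol (the allyl member) and +4.2 kcal/mol (the ethyl member); the difference reads +1.4 kcal/mol in the gas phase and +1.1 kcal/mol in the conductor-like model of acetonitrile and so changes by 0.3 kcal/mol.

From 353 reactions of this class 286 pairs were formed and counted: a reaction energy shifts by 3.9 kcal/mol in the median, a difference by 0.7 kcal/mol (sizes only); eight in ten differences change by 1.4 kcal/mol at most; 195 pairs can be ranked in the gas phase, and in the conductor-like model of acetonitrile the ranking is unchanged in 161, reversed in none and lost, as too close, in 34; this pair is part of that count.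

If the pair is a new one of this class, carry the difference in the gas phase over unchanged; eight times out of ten the difference in the conductor-like model of acetonitrile lies within 1.4 kcal/mol of that; the lower member stays the lower in 161 of 195 pairs that can be ranked; the 0.7 kcal/mol of a difference compares with 3.9 kcal/mol for a reaction energy on its own: at least double; whether the continuum model is right in itself, these counts do not say.

The rule, applied to this pair, misses by 0.3 kcal/mol, within the 1.4 kcal/mol allowed; the allyl member stays the lower member, in the gas phase and in the conductor-like model of acetonitrile.

How often such an estimate holds was counted on some computed cases of the class; for further cases it may hold less often.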